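Question: for the step `C[C:8]#[N+:1][N-:4][CH:9]=[C:3](C)[CH3:10]>>C/[CH:8]=[N:1]/[N:4]=[CH:9]\[C:3](C)=[CH2:10]`, how high is the barrier, where on the path does the transition state lie, and what is the reaction energy?

Answer: One bond forms, H10-C8, and one bond breaks, H10-C10, so H10 travels from C10 to C8. On the left of the arrow, C10 is a methyl carbon on C3, and C3 carries another methyl group and a double bond to C9. C9 is joined to N4, N4 to N1, and N1 to C8, which bears a methyl group of its own. N1 carries the positive formal charge and N4 the negative one. On the right, C8 carries the former H10 and its methyl group and is double-bonded to N1. N1 is singly bonded to N4, N4 is double-bonded to C9, C9 is singly bonded to C3, and C3 is double-bonded to C10, now a methylene end. The right side has no formal charges. The drawing also moves the multiple bonds along the chain: C10-C3 rises to a double bond, C9-N4 rises to a double bond, C3-C9 drops to a single bond, and N1-C8 is drawn triple on the left and double on the right.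

As drawn, from left to right, this step is a [1,6] shift of hydrogen from a methyl group, cis to the dipole on the far carbon of the vinyl group, to the nitrile carbon of an N-vinyl nitrile imine, giving an azine. This shift is one of two rival steps of this nitrile imine, and this calculation does not show it to beat the other, ring closure to a 4H-pyrazole.

Open from the structures alone are the place of the transition state, its height and the reaction energy. For the bonds, the charges are IAO charges and the bond orders are of Wiberg's kind, in the IAO basis. For the energies, unless something else is named, an energy here is an electronic energy at B3LYP-D3(BJ)/def2-SVP in the gas phase and a barrier is counted from the minimum at the reactant end of the path.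

Look at H10 between C10 and C8. What do the two bonds to H10 show at the middle of the stretch? At 50% of the stretch of the path in which the bonds change, the electronic energy at B3LYP-D3(BJ)/def2-SVP in the gas phase is 21.5 kcal/mol above the minimum at the reactant end of the path, with H10-C8 at 1.42 Å (bond order 0.38), H10-C10 at 1.31 Å (0.55).

Where does the transition state lie? The transition state lies at 53% of the stretch of the path in which the bonds change. How far have the bond changes come there? Judged by how far the bond changes have come at the transition state, 48% on average (under 40% early, over 60% late), the transition state is central; the per cent of the stretch says where it lies on the way, which is another measure. The path runs in one stage.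

How high does the saddle point stand? The calculation gives a 21.7 kcal/mol barrier at B3LYP-D3(BJ)/def2-SVP in the gas phase, in electronic energy, above the minimum at the reactant end of the path. Beside it stands a 23.6 kcal/mol barrier at ωB97M-V/def2-TZVP//B3LYP-D3(BJ)/def2-SVP in the gas phase, in electronic energy, above the minimum at the reactant end of the path.

The next place to look is where the stretch closes. What do H10-C8 and H10-C10 show there? At 100% of the stretch of the path in which the bonds change, the electronic energy at B3LYP-D3(BJ)/def2-SVP in the gas phase is 5.4 kcal/mol above the minimum at the reactant end of the path, with H10-C8 at 1.10 Å (bond order 0.87), H10-C10 at 2.02 Å (0.04). From the point at 100% of that stretch the energy has 26.8 kcal/mol yet to fall to the minimum at the product end of the path. The step has a reaction energy of -21.4 kcal/mol at B3LYP-D3(BJ)/def2-SVP in the gas phase, in electronic energy, between the minima at the two ends of the path.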